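The reaction as drawn is `CO[c:9]1[cH:2][cH:1]oc(=O)[cH:5]1.C[C:4]#[C:3]C(F)(F)F>>CO[C:9]1=[CH:2][C@H:1]2OC(=O)[C@@H:5]1[C:4](C)=[C:3]2C(F)(F)F`. As drawn, from left to right, this step is a Diels-Alder reaction of a 2-pyrone with an alkyne. The pyrone `CO[c:9]1[cH:2][cH:1]oc(=O)[cH:5]1` is a six-membered ring of five carbons and one oxygen. C5 bears a hydrogen and stands next to the carbonyl carbon of the lactone, and C1 bears a hydrogen and stands next to the ring oxygen. Between these two termini lie C9, which carries the methoxy group, and C2, which carries a hydrogen. The methoxy group thus sits next to C5, and C2 separates it from C1. The alkyne `C[C:4]#[C:3]C(F)(F)F` has a substituent on each of its two carbons: C4 carries the methyl group and C3 carries the trifluoromethyl group. The labels fix the pairing. C5 bonds to C4, and C1 bonds to C3, so the terminus beside the carbonyl carbon meets the methyl end of the alkyne, and the terminus beside the ring oxygen meets the trifluoromethyl end.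

Two bonds form in this step, C5-C4 and C1-C3, and none breaks. Written with localised double bonds, the pyrone ring has them at C5-C9 and C2-C1. C5-C9 drops to a single bond, C2-C1 drops to a single bond, and C9-C2 rises to a double bond. The triple bond C4-C3 becomes a double bond. The drawings fix these changes between the two ends of the path; they carry no energy and give no position along it.

The product `CO[C:9]1=[CH:2][C@H:1]2OC(=O)[C@@H:5]1[C:4](C)=[C:3]2C(F)(F)F` is a bicyclic lactone. C1 and C5 are its bridgeheads, and each keeps its hydrogen. C1 is bonded to the ring oxygen, C2 and C3; C5 is bonded to the carbonyl carbon, C9 and C4. Three bridges join these two atoms: the lactone unit of oxygen and carbonyl carbon; the unit of C2 and C9, with the methoxy group on C9; and the unit of C3 and C4, with the trifluoromethyl group on C3 and the methyl group on C4.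

Energies are electronic, at B3LYP-D3(BJ)/def2-SVP in the gas phase, counted from the complex of the two partners; how far a bond has come means the share made of its change in Wiberg bond order between the path's two ends. The step has a barrier of 27.3 kcal/mol and a reaction energy of -29.4 kcal/mol. At the saddle point C5-C4 measures 2.32 Å (bond order 0.29) and C1-C3 measures 2.16 Å (bond order 0.35). 33%: so far, on the mean, the two forming bonds have come at the saddle point; over 157 steps of the class, computed alike, the median is 33%, and the middle eight tenths run from 31% to 35%: this step lies inside that span. Of these steps the half with a reaction energy of -31.9 kcal/mol or under has its saddle points at a median of 32%, the other half at 34%: in this class the bonds have come less far at the saddle points of the more downhill steps; this step is of the less downhill half. Its class beside two others computed alike, in the order of their median reaction energies; each gives that median and the median of how far the bonds have come at the saddle points: 70 steps of the kind a diimide reduction of an alkyne: -89.3 kcal/mol, 15%; this step's own class, 157 steps: -31.9 kcal/mol, 33%; 330 steps of the kind a four-electron ring opening of a 1-azetine: -6.0 kcal/mol, 47%. On a next step of this step's class allow for 2 points to either side of the class's median: eight of ten or more of its steps lie within that; less far the more downhill that next step is.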